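Where between its two ends does the saddle point of this step lie? I start with the drawing. The step is `C[O:1][C:4]CF.C1CC1[SiH3:8]>>C[O:1][C@@H:4](CF)[SiH2:8]C1CC1`. As drawn, from left to right, this step is an insertion of a singlet carbene into the Si-H bond of a hydrosilane. Partner A is `C[O:1][C:4]CF`, which bears O1 and C4, and partner B is `[SiH3:8]C1CC1`, which bears H8 and Si8.

In partner A, C4 carries two neighbours, O1 of the methoxy group and the carbon of the fluoromethyl group. Partner B has a three-membered ring. That ring is attached to Si8, and Si8 also carries hydrogens, H8 among them. Two bonds must form, C4-Si8 and C4-H8. One bond must break, Si8-H8. In the product, C4 carries O1, the fluoromethyl carbon, Si8 and the former H8. So H8 travels from Si8 to C4. Three questions are open. What do the three bonds look like at the saddle point? Which partner gives electrons? What does it cost to bend each partner into shape?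

I go to the geometry. The optimised structure has lengths of 2.41 Å for C4-Si8 and 2.11 Å for C4-H8 and 1.53 Å for Si8-H8 at the transition state. It is a true saddle point, with a single imaginary frequency of 142i cm-1. The other ends of the path frame this. The path starts from an Si8-H8 distance of 1.50 Å at the reactant end of the path. It finishes with a C4-Si8 distance of 1.91 Å at the product end of the path and a C4-H8 distance of 1.11 Å.

I need a measure of progress: by bond order is meant the Wiberg bond order in the IAO basis, by charge the IAO charge, at B3LYP-D3(BJ)/def2-SVP. Of the two new bonds, which has come further? C4-Si8 has covered 28% of the way to its product bond order at the transition state. C4-H8 has covered 11% of the way to its product bond order. C4-Si8 is further along than C4-H8 at the transition state. Is H8 still on Si8 at the saddle point? Yes: the structure carries an Si8-H8 bond order of 0.80 at the transition state. Now back to the opening question. The three forming and breaking bonds have made 18% of their change in bond order on average, and the saddle point is early. The path runs in one stage.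

Which partner gives electrons? In the calculation, partner A has given up 0.06 e of charge at the transition state, and partner B has taken up 0.06 e of charge at the transition state.

Now the energies, and I fix how to read them: unless the sentence names something else, read every energy as free energy (harmonic, 1 M) at ωB97X-D/def2-TZVP on geometries from B3LYP-D3(BJ)/def2-SVP in the gas phase and every barrier as measured from the separated molecules. What does bending cost? The electronic distortion energy of partner A at B3LYP-D3(BJ)/def2-SVP in the gas phase, 1.9 kcal/mol, is smaller than that of partner B, 4.3 kcal/mol. Once bent, the two partners meet with an electronic interaction energy of -9.5 kcal/mol between the two distorted partners at the transition state at B3LYP-D3(BJ)/def2-SVP in the gas phase.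

How high is the climb? I land on a barrier of 10.1 kcal/mol in free energy (harmonic, 1 M) above the separated molecules at ωB97X-D/def2-TZVP//B3LYP-D3(BJ)/def2-SVP in the gas phase. Where does the step end? At `CO[C@@H](CF)[SiH2]C1CC1`, with a reaction energy that comes to -58.9 kcal/mol in free energy (harmonic, 1 M) between the separate, relaxed molecules of the two sides at ωB97X-D/def2-TZVP//B3LYP-D3(BJ)/def2-SVP in the gas phase.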